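`[CH3:4][OH:7].C[C:6](c1ccoc1)=[O:8]>>[CH2:4]=[O:7].C[C@@H:6](c1ccoc1)[OH:8]`

`[CH3:4][OH:7].C[C:6](c1c(F)c(F)c(F)c(F)c1F)=[O:8]>>[CH2:4]=[O:7].C[C@H:6](c1c(F)c(F)c(F)c(F)c1F)[OH:8]`

Taken from left to right as drawn, the one reaction is an uncatalysed transfer of two hydrogens from an alcohol to a carbonyl group and so is the other.

The single change between the two structures is the group on C6: a 3-furyl ring in the 3-furyl member, a pentafluorophenyl ring in the pentafluorophenyl member. The left-hand side of each reaction holds methanol, made up of C4, O7, H7 and H4 with two further hydrogens on C4, and a methyl ketone with C6 as its carbonyl carbon and O8 as its carbonyl oxygen. The right-hand side holds formaldehyde, from C4 and O7, and a secondary alcohol, in which C6 bears the former H4 and a hydroxyl group made up of O8 and the former H7. In both members H4-C6 and H7-O8 are new bonds on the right-hand side, while H4-C4 and O7-H7 are gone. C4-O7 rises to a double bond, and C6-O8 drops to a single bond. The changed group stands directly on C6 on both sides, which places it on an atom whose bonds change. It is joined to C6 through a ring carbon, and it has no bond to C4 or O7, which belong to the other molecule on both sides. In the 3-furyl ring that ring carbon is two ring bonds from the ring oxygen. In the pentafluorophenyl ring that carbon bears no fluorine, and each of the other five ring carbons bears one.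

Only the kind of energy changes; level and medium stay B3LYP-D3(BJ)/def2-SVP and the gas phase; either member's reaction energy is a difference between the separate, relaxed molecules of the two sides: right-hand side less left-hand side; neither kind of energy has structures of its own: structures and harmonic frequencies are those of B3LYP-D3(BJ)/def2-SVP; two reaction energies within 1.0 kcal/mol of each other are too close to call; otherwise the more negative one is named as the lower; each free energy is that of ideal gases at 1 atm and 298.15 K.

In electronic energy the reaction energy of the 3-furyl member is 12.0 kcal/mol and that of the pentafluorophenyl member 4.9 kcal/mol: a difference of 7.1 kcal/mol, and the pentafluorophenyl member lies lower.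

The reaction energies in free energy are 12.5 kcal/mol (the 3-furyl member) and 5.9 kcal/mol (the pentafluorophenyl member); the difference comes to 6.6 kcal/mol, and the lower value belongs to the pentafluorophenyl member.

The difference, the pentafluorophenyl member's reaction energy less the 3-furyl member's, is what a formal exchange would cost or give: the pentafluorophenyl member's reaction forwards together with the 3-furyl member's backwards.

The shifts from electronic energy to free energy are +0.5 kcal/mol (the 3-furyl member) and +1.0 kcal/mol (the pentafluorophenyl member): the difference goes from -7.1 kcal/mol to -6.6 kcal/mol, a change of 0.5 kcal/mol.

In this class, where 242 pairs of 215 reactions are counted, signs aside, the median is 0.9 kcal/mol for a reaction energy's shift and 0.4 kcal/mol for a difference's change, and 0.9 kcal/mol bounds the change in eight pairs out of ten; a lower member can be named in electronic energy in 153 pairs: in free energy the same member is lower in 142, the other in none, and the call is too close in 11; this pair was itself counted.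

In the case of one more pair from this class, take the difference in free energy to be its value in electronic energy: within 0.9 kcal/mol of that value eight times out of ten; in 142 of the 153 ranked pairs the lower member stays the same; for a single reaction energy the median shift is 0.9 kcal/mol, two times the difference's 0.4 kcal/mol or more; what is measured is the change of the kind of energy, not the error of the harmonic treatment.

Held against that rule, this pair's difference changes by 0.5 kcal/mol, within the rule's 0.9 kcal/mol; the ranking is the same both times: the pentafluorophenyl member lies lower in electronic energy and in free energy.

How often such an estimate holds was counted on some computed cases of the class; for further cases it may hold less often.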